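The forecaster pictured a ring of four reacting atoms on seeing the two structures, made up of a carbon, a nitrogen and two hydrogens. The reactants are the aldehyde `C[CH:6]=O` and the methoxy-bearing imine `CO/C(C)=[N:4]\[H]`. In the aldehyde, C6 carries H6, a methyl group and a doubly bonded oxygen. In its partner, N4 carries H4 and is doubly bonded to a carbon that bears a methyl and a methoxy group. The products are `CO/C(C)=[N:4]/[C:6](C)=O` and `[H][H]`. Set side by side, the drawn structures fix the bookkeeping. C6-H6 breaks and N4-H4 breaks. H4-H6 forms and N4-C6 forms.

The forecaster reasoned that an exchange of this kind, which expels dihydrogen from weakly polarised bonds, should be intrinsically costly. It thought that the two hydrogens would have to meet side-on while the heavy atoms were still apart, and that orbital overlap in the small ring would be poor. The groups at hand were expected to help only a little. The forecaster argued that the carbonyl oxygen should make C6 electrophilic, so that the lone pair on N4 could begin to reach in. The methoxy group was expected to enrich N4 and to support that reach. The forecaster judged that H6 would carry some hydride character and H4 some protic character, so that their pairing should be easier than that of two identical hydrogens. It also reasoned that the new bond between nitrogen and the acyl carbon would roughly balance the bonds lost, so that nothing should pull the barrier down. A high barrier was therefore expected.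

On geometry, the forecaster expected the bond between the two hydrogens to be substantially formed but stretched relative to dihydrogen. It pictured the nitrogen as still outside bonding distance of the carbon. With making and breaking thought to be about equally advanced in both pairs, the transition state was expected to be central.

The saddle point and the energies are the RGD1 data set's: electronic energies at B3LYP-D3/TZVP in the gas phase, each side as the set optimised it, each molecule on its own. The set assigned the saddle point to this reaction with a trained classifier and reports no path followed from it at a DFT level. Bond orders (Wiberg, IAO basis) and IAO charges are ours, at B3LYP-D3(BJ)/def2-SVP on the set's geometries.

The geometry of the four-membered ring of reacting atoms comes before the energies. Between the two hydrogens, the optimised saddle point has H4-H6 at 1.22 Å at the transition state. The forecast of 1.10 Å for H4-H6 was 0.12 Å too short, which counts as a hit. The heavy-atom contact is the other forming bond, and the same structure places N4-C6 at 1.53 Å. On this distance, the forecast of 2.00 Å for N4-C6 was 0.47 Å too long. The two breaking bonds complete the ring, with C6-H6 at 1.80 Å and N4-H4 at 1.15 Å.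

Bond orders describe the same picture in another currency. For the forming pair, the bond order of N4-C6 at the transition state, 0.85, is larger than that of H4-H6, 0.26. For the breaking pair, the bond order of C6-H6 at the transition state, 0.26, is smaller than that of N4-H4, 0.58. Expressed as shares of each bond's change between the reactants and the products, N4-C6 has made 74% of its change in bond order at the transition state, and C6-H6 has made 71% of its change in bond order. For the two bonds of H4, N4-H4 has made 36% of its change in bond order, and H4-H6 has made 26% of its change in bond order. Two comparisons among these shares can be stated: N4-C6 is further along than H4-H6 at the transition state, and at the transition state, N4-H4 is less advanced than C6-H6. Over the whole ring, the four forming and breaking bonds have made 52% of their change in bond order on average at the transition state. As to where the saddle point lies between the two sides, the blind forecast that the transition state would be central holds: this is a central transition state.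

The energies remain. The two sides differ by a reaction energy of 0.4 kcal/mol. For the back reaction, the addition of dihydrogen to the acylated product, the calculation gives a 64.2 kcal/mol reverse barrier above the separate products. In the forward direction the saddle point corresponds to a barrier above the separate reactants that comes to 64.7 kcal/mol. Against that value, the blind forecast of 65.0 kcal/mol for the barrier was 0.3 kcal/mol too high, which counts as a hit.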